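`C[Se@@:6](=[O:2])[CH2:8]/[CH:3]=[CH:5]/C1CCC1`

I start with the drawing. Se6 carries a methyl group, the oxygen O2 and the methylene carbon C8. C8 is bonded to C3, C3 is double-bonded to C5, and C5 carries a cyclobutyl group. Here is the step: `C[Se@@:6](=[O:2])[CH2:8]/[CH:3]=[CH:5]/C1CCC1>>C[Se:6][O:2][C@@H:5](C1CCC1)[CH:3]=[CH2:8]`. C5-O2 forms and C8-Se6 breaks. C3-C8 rises to a double bond, C5-C3 drops to a single bond, and Se6-O2 drops to a single bond. As drawn, from left to right, this step is a [2,3]-sigmatropic rearrangement of an allylic sulfoxide or selenoxide (the Mislow-Evans type).

I have one step and several open questions. How high is the barrier? How far does it move with the kind of energy? How far with the level of theory, on the same geometries? How far with a continuum solvent? I fix the convention now: energies are given in electronic energy at ωB97M-V/def2-TZVP//B3LYP-D3(BJ)/def2-SVP in the gas phase, unless something else is named, and a barrier is counted from the reactant at its lowest located minimum.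

I take the bare electronic energy first, and in the calculation the step has a 15.1 kcal/mol barrier in electronic energy above the reactant at its lowest located minimum at ωB97M-V/def2-TZVP//B3LYP-D3(BJ)/def2-SVP in the gas phase. Now I walk through the kinds of energy. Zero-point energy is the vibrational energy that a molecule keeps in its lowest vibrational state. With that term included, I get a 14.6 kcal/mol barrier in electronic energy with zero-point energy above the reactant at its lowest located minimum at ωB97M-V/def2-TZVP//B3LYP-D3(BJ)/def2-SVP in the gas phase. Enthalpy comes next, with a 14.2 kcal/mol barrier in enthalpy above the reactant at its lowest located minimum at ωB97M-V/def2-TZVP//B3LYP-D3(BJ)/def2-SVP in the gas phase. For free energy I write down a 15.6 kcal/mol barrier in free energy (harmonic, 1 atm) above the reactant at its lowest located minimum at ωB97M-V/def2-TZVP//B3LYP-D3(BJ)/def2-SVP in the gas phase. The low modes get their own treatment, and that brings a 15.1 kcal/mol barrier in free energy (low modes after Grimme, 1 atm) above the reactant at its lowest located minimum at ωB97M-V/def2-TZVP//B3LYP-D3(BJ)/def2-SVP in the gas phase. Then I switch the standard state. The harmonic treatment gives a 15.6 kcal/mol barrier in free energy (harmonic, 1 M) above the reactant at its lowest located minimum at ωB97M-V/def2-TZVP//B3LYP-D3(BJ)/def2-SVP in the gas phase. The low-mode treatment gives a 15.1 kcal/mol barrier in free energy (low modes after Grimme, 1 M) above the reactant at its lowest located minimum at ωB97M-V/def2-TZVP//B3LYP-D3(BJ)/def2-SVP in the gas phase.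

Now I hold the geometries fixed and change the level. The barrier in electronic energy above the reactant at its lowest located minimum in the gas phase, always with the saddle point and the minima on both sides as optimised at B3LYP-D3(BJ)/def2-SVP, comes to 7.7 kcal/mol at B3LYP-D3(BJ)/def2-SVP, 8.6 kcal/mol at B3LYP/6-31G(d), 7.8 kcal/mol at B3LYP-D3(BJ)/6-31G(d), 13.9 kcal/mol at ωB97X-D/def2-SVP and 15.1 kcal/mol at ωB97M-V/def2-TZVP. I measure each one against the geometry's own level. First, set against B3LYP-D3(BJ)/def2-SVP, B3LYP/6-31G(d)//B3LYP-D3(BJ)/def2-SVP moves the barrier, counted from the reactant at its lowest located minimum, by 0.9 kcal/mol, which counts as about the same, both in electronic energy in the gas phase. Next, set against B3LYP-D3(BJ)/def2-SVP, B3LYP-D3(BJ)/6-31G(d)//B3LYP-D3(BJ)/def2-SVP moves the barrier, counted from the reactant at its lowest located minimum, by 0.1 kcal/mol, which counts as about the same, both in electronic energy in the gas phase. Then, set against B3LYP-D3(BJ)/def2-SVP, ωB97X-D/def2-SVP//B3LYP-D3(BJ)/def2-SVP raises the barrier, counted from the reactant at its lowest located minimum, by 6.2 kcal/mol, both in electronic energy in the gas phase.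

Solvent comes last, one medium at a time, always at the geometry's own level. First, going from the gas phase to a conductor-like polarizable continuum model of toluene at B3LYP-D3(BJ)/def2-SVP, in electronic energy, raises the barrier, counted from the reactant at its lowest located minimum, by 1.6 kcal/mol. Next, going from the gas phase to the SMD (solvation model based on density) continuum model of toluene at B3LYP-D3(BJ)/def2-SVP, in electronic energy, raises the barrier, counted from the reactant at its lowest located minimum, by 1.6 kcal/mol. Then, going from the gas phase to a conductor-like polarizable continuum model of acetonitrile at B3LYP-D3(BJ)/def2-SVP, in electronic energy, raises the barrier, counted from the reactant at its lowest located minimum, by 3.1 kcal/mol. Finally, going from the gas phase to the SMD (solvation model based on density) continuum model of acetonitrile at B3LYP-D3(BJ)/def2-SVP, in electronic energy, raises the barrier, counted from the reactant at its lowest located minimum, by 3.1 kcal/mol.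

I close on where the step leads. The step has a reaction energy in electronic energy between the minima at the two ends of the path at ωB97M-V/def2-TZVP//B3LYP-D3(BJ)/def2-SVP in the gas phase that comes to -15.8 kcal/mol. It also has a reaction energy in electronic energy between the minima at the two ends of the path at B3LYP-D3(BJ)/def2-SVP in the gas phase that comes to -17.8 kcal/mol.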